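What has to be known about these two molecules at the outset? Their frontier orbitals are a place to begin. Partner A is `C=C/[CH:9]=[N+:3](/[CH2-:6])C`, which bears N3, C6 and C9, and partner B is `C/[CH:1]=[CH:8]\OC(F)(F)F`, which bears C1 and C8. Partner A carries the HOMO of partner A at -4.2 eV at B3LYP-D3(BJ)/def2-SVP and the LUMO of partner A at -0.9 eV at B3LYP-D3(BJ)/def2-SVP. Partner B carries the HOMO of partner B at -7.0 eV at B3LYP-D3(BJ)/def2-SVP and the LUMO of partner B at 0.2 eV at B3LYP-D3(BJ)/def2-SVP. Which pairing of occupied and empty orbitals lies closer? The gap from the HOMO of partner B to the LUMO of partner A at B3LYP-D3(BJ)/def2-SVP, 6.1 eV, is larger than the gap from the HOMO of partner A to the LUMO of partner B at B3LYP-D3(BJ)/def2-SVP, 4.3 eV.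

Those are properties of the separate molecules; what has to happen between them? The drawn step is `C=C/[CH:9]=[N+:3](\C)[CH2-:6].C/[CH:1]=[CH:8]\OC(F)(F)F>>C=C[C@@H:9]1[N:3](C)[CH2:6][C@H:1](C)[C@@H:8]1OC(F)(F)F`. The step drawn here, read from left to right, is a 1,3-dipolar cycloaddition of an azomethine ylide to an alkene.

Now the structures. In partner A, C9 bears the vinyl group, N3 bears a methyl group and the formal positive charge, and C6 is a methylene end with the formal negative charge. In partner B, C1 bears a methyl group and C8 bears the trifluoromethoxy group. C9-C8 and C6-C1 form, and with N3 these atoms close a ring of five atoms. C9-N3 drops to a single bond, and C8-C1 drops to a single bond. Do the two new bonds arise in one passage, or does an intermediate stand between them? How far have they come at the saddle point, and does charge move between the partners there?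

The path runs in one stage. The optimised saddle point has lengths of 2.44 Å for C9-C8 and 2.34 Å for C6-C1 at the transition state. In the finished ring the calculation has C9-C8 at 1.55 Å at the product end of the path and C6-C1 at 1.53 Å. To measure progress, a scale is needed: the bond orders are of Wiberg's kind, in the IAO basis and the charges are IAO charges, at B3LYP-D3(BJ)/def2-SVP. On that scale, C9-C8 has covered 24% of the way to its product bond order at the transition state, and C6-C1 has covered 29% of the way to its product bond order. The bonds already present in the partners show C9-N3 with a bond order of 1.28, C8-C1 with a bond order of 1.59 and N3-C6 with a bond order of 1.31. Which way does charge go? Partner A has given up 0.16 e of charge at the transition state, and partner B has taken up 0.16 e of charge at the transition state.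

Where between the two ends does this structure lie? The saddle point is early, and the two forming bonds have made 27% of their change in bond order on average at the transition state.

Only now comes the question of height, and its terms need fixing: unless something else is named, barriers are counted from the separated molecules and given in free energy (low modes after Grimme, 1 M), in the gas phase, at PBE0-D3(BJ)/def2-SVP//B3LYP-D3(BJ)/def2-SVP. The calculation arrives at an 11.7 kcal/mol barrier in free energy (low modes after Grimme, 1 M) above the separated molecules at PBE0-D3(BJ)/def2-SVP//B3LYP-D3(BJ)/def2-SVP in the gas phase. And where does the step end? The two sides are separated by a -51.1 kcal/mol reaction energy in free energy (low modes after Grimme, 1 M) between the separate, relaxed molecules of the two sides at PBE0-D3(BJ)/def2-SVP//B3LYP-D3(BJ)/def2-SVP in the gas phase.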